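Two bonds have to be made and none has to be broken in `COC(=O)C[C:4]#[N+:8][S-:5].CCOC(=O)[C:1]#[CH:2]>>CCOC(=O)[c:1]1[c:4](CC(=O)OC)[n:8][s:5][cH:2]1`: the new bonds are C4-C1 and S5-C2.

Take the left side of the arrow. In `COC(=O)C[C:4]#[N+:8][S-:5]` a methylene carbon carrying a methyl ester group is joined to C4, C4 is triple-bonded to N8, and N8 is joined to S5. As drawn, N8 has a formal positive charge and S5 a formal negative charge. In `[CH:2]#[C:1]C(=O)OCC` C1 and C2 are joined by a triple bond; C1 bears the ethyl ester group and C2 bears a hydrogen atom.

Now the right side. The molecule `CCOC(=O)[c:1]1[cH:2][s:5][n:8][c:4]1CC(=O)OC` holds a five-membered ring. Walking round that ring from C1, one meets C4, N8, S5 and C2, and C2 is joined back to C1. The ethyl ester group is still on C1, the methylene carbon with its methyl ester group is still on C4, and C2 still bears its hydrogen atom. C4 and S5 are the two ends of the chain of three atoms, C1 and C2 are the two ends of the alkyne unit, and each end finds one partner. C4-N8 and C1-C2 are drawn as triple bonds on the left and as ring bonds on the right.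

The step drawn here, read from left to right, is a 1,3-dipolar cycloaddition of a nitrile sulfide to an alkyne.

The way from the two partners to that ring can now be followed in numbers. The level is B3LYP-D3(BJ)/def2-SVP in the gas phase and the energies are given in electronic energy, unless something else is named; a barrier is counted from the complex of the two partners. The bond orders are of Wiberg's kind, in the IAO basis and the charges are IAO charges.

Where on the path does the transition state lie? The transition state comes at 26% of the stretch of the path in which the bonds change. The atoms to look at there are C4 and C1, then S5 and C2. At 26% of the stretch of the path in which the bonds change the electronic energy at B3LYP-D3(BJ)/def2-SVP in the gas phase is 10.5 kcal/mol above the complex of the two partners, with C4-C1 at 2.41 Å (bond order 0.19), S5-C2 at 2.59 Å (0.29).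

How far have the two forming bonds come at the transition state, counted in bond order? The two forming bonds have made 19% of their change in bond order at the transition state, on average: by that measure (under 40% early, over 60% late) it is early; where it lies on the way, in per cent of the stretch, is another measure.

How high is the barrier to that transition state? The calculation finds a barrier in electronic energy above the complex of the two partners at B3LYP-D3(BJ)/def2-SVP in the gas phase that comes to 10.5 kcal/mol. Beside it stands a barrier in electronic energy above the complex of the two partners at ωB97M-V/def2-TZVP//B3LYP-D3(BJ)/def2-SVP in the gas phase that comes to 12.1 kcal/mol.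

Along the path the bonds change in one stage.

What lengths and bond orders do C4-C1 and S5-C2 have on the product side of the transition state? At 99% of the stretch of the path in which the bonds change the electronic energy at B3LYP-D3(BJ)/def2-SVP in the gas phase is 65.8 kcal/mol below the complex of the two partners, with C4-C1 at 1.46 Å (bond order 1.17), S5-C2 at 1.83 Å (1.15). At 99% of that stretch the path is not yet at its end: the energy there lies 13.5 kcal/mol above the minimum at the product end of the path. The calculation gives a -79.3 kcal/mol reaction energy in electronic energy between the minima at the two ends of the path at B3LYP-D3(BJ)/def2-SVP in the gas phase. With the geometries unchanged, a better level, ωB97M-V/def2-TZVP, gives this step a reaction energy of -88.0 kcal/mol.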